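Start with the ring and what sits on it. In the triazine `CN(C)[c:1]1nc[cH:6][n:3][n:9]1`, the ring has six atoms, the dimethylamino group sits on C1, and N9 is the ring neighbour of C1. On the other side of the ring, C6 carries a hydrogen and has N3 as a neighbour, and N3 is bonded to N9. The alkyne `FC(F)(F)C[C:2]#[CH:4]` has two different ends: C4 carries a hydrogen, while C2 carries a methylene group with a trifluoromethyl group on it.

The whole step is drawn as `CN(C)[c:1]1nc[cH:6][n:3][n:9]1.FC(F)(F)C[C:2]#[CH:4]>>CN(C)[c:1]1nc[cH:6][c:2](CC(F)(F)F)[cH:4]1.[N:3]#[N:9]`. Reading the two sides against each other, C1-C4 forms, C6-C2 forms, C1-N9 breaks and N3-C6 breaks. The two ring nitrogens leave as dinitrogen, and the new six-membered ring keeps the dimethylamino group and gains the side chain from the alkyne.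

As drawn, from left to right, this step is a Diels-Alder reaction of a triazine or pyridazine with an alkyne in which dinitrogen leaves in the same kinetic step. From the saddle point the path followed at this level leads down to the aromatic ring and dinitrogen and passes the bicyclic adduct's geometry without stopping at a minimum.

Before I plan anything around this reaction, I want to know which number I am looking at. How high is the pass between the separated molecules and the products? And when somebody quotes the barrier of this one saddle point, which kind of energy do they mean?

Here the level is ωB97M-V/def2-TZVP//B3LYP-D3(BJ)/def2-SVP in the gas phase, energies are told in electronic energy and a barrier is measured from the separated molecules, save where something else is named. On that footing, the calculation finds a 27.0 kcal/mol barrier at ωB97M-V/def2-TZVP//B3LYP-D3(BJ)/def2-SVP in the gas phase, in electronic energy, above the separated molecules. Next comes a 27.5 kcal/mol barrier at ωB97M-V/def2-TZVP//B3LYP-D3(BJ)/def2-SVP in the gas phase, in electronic energy with zero-point energy, above the separated molecules. Enthalpy is the next kind of energy along, and it gives a 27.0 kcal/mol barrier at ωB97M-V/def2-TZVP//B3LYP-D3(BJ)/def2-SVP in the gas phase, in enthalpy, above the separated molecules. For the harmonic free energy, the saddle point carries a 40.8 kcal/mol barrier at ωB97M-V/def2-TZVP//B3LYP-D3(BJ)/def2-SVP in the gas phase, in free energy (harmonic, 1 atm), above the separated molecules. Giving the low modes their own treatment brings a 41.7 kcal/mol barrier at ωB97M-V/def2-TZVP//B3LYP-D3(BJ)/def2-SVP in the gas phase, in free energy (low modes after Grimme, 1 atm), above the separated molecules.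

One choice remains, and it is a matter of bookkeeping. The standard state of a free energy for dissolved molecules is the fixed concentration at which each species is taken to be present. On that concentration footing, the harmonic treatment gives a 38.9 kcal/mol barrier at ωB97M-V/def2-TZVP//B3LYP-D3(BJ)/def2-SVP in the gas phase, in free energy (harmonic, 1 M), above the separated molecules. The Grimme treatment of the low modes gives a 39.8 kcal/mol barrier at ωB97M-V/def2-TZVP//B3LYP-D3(BJ)/def2-SVP in the gas phase, in free energy (low modes after Grimme, 1 M), above the separated molecules.

That leaves the far side of the pass, where the new ring and dinitrogen lie. The step has a -93.2 kcal/mol reaction energy at ωB97M-V/def2-TZVP//B3LYP-D3(BJ)/def2-SVP in the gas phase, in electronic energy, between the minima at the two ends of the path. It also has a -88.9 kcal/mol reaction energy at B3LYP-D3(BJ)/def2-SVP in the gas phase, in electronic energy, between the minima at the two ends of the path.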